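Take the first reaction, `C=[C:2](O/[CH:7]=[CH:6]\C)[O:12]N>>C=[C:2]1O[CH:7]1[CH:6](C)[O:12]N`, and the second reaction, `C[C@@H]1[C@H]([CH3:4])[C:9](=O)[NH:1]1>>C[C@H]([C@H]1[C:9](=O)[CH2:4]1)[NH2:1]`. Each is drawn with labels on the atoms that take part, and on the two sides of each arrow the same atoms stand in a new arrangement.

What goes into the first reaction is an alkene with a terminal methylene group on C2. This carbon carries two oxygen atoms. One of them, O12, bears an amino group. The other has no label and acts as a bridge: it joins C2 to C7. C7 is double-bonded to C6, and C6 bears a methyl group. The starting material thus holds two carbon-carbon double bonds, one at each end of the bridging oxygen.

Four bonds change in the drawing. C2-C7 forms, and this closes a ring of C2, the bridging oxygen and C7. C2-O12 breaks. C6-O12 forms, which places the oxygen and its amino group on the far carbon of the old double bond. C7-C6 drops to a single bond. Two bonds form, one breaks, and a fourth changes its order.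

The end of the path has something the start lacks: a three-membered ring with an oxygen atom in it. C2 keeps its methylene group, now outside that ring. C7 is a ring atom with a side chain: C6, carrying the methyl group and O12, which still holds its amino group. The oxygen-nitrogen bond is the same on both sides of the arrow. Of the two carbon-carbon double bonds of the start, the one at the methylene group remains. The calculation follows this reorganisation from the drawn start to the drawn end.

The level is ωB97M-V/def2-TZVP on geometries from B3LYP-D3(BJ)/def2-SVP in the gas phase throughout; each barrier is counted from the minimum at the reactant end of the path. Zero-point and thermal terms come from a frequency calculation at B3LYP-D3(BJ)/def2-SVP, at 298.15 K. The barrier of the first reaction, kind by kind, in kcal/mol: 87.0 (electronic energy), 84.3 (with zero-point energy), 83.7 (enthalpy), 86.3 (free energy, harmonic, 1 atm), 85.5 (free energy, low modes after Grimme, 1 M).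

The second reaction starts from a four-membered ring amide. The ring is made of N1, the carbonyl carbon C9 and two carbon atoms without labels. The ring carbon next to N1 bears a methyl group. The ring carbon next to C9 bears another methyl group, and its carbon is C4. H4 is one of the hydrogen atoms of that methyl group.

Here four bonds change as well, and all four appear or vanish in the drawing. N1-C9 breaks, which opens the amide ring. C9-C4 forms, which closes a new ring of C9, C4 and the ring carbon that held C4 from the start. C4-H4 breaks. N1-H4 forms.

What is there at the end is a three-membered ring ketone. The carbonyl group stays on C9, and C4 has become a ring methylene group. The ring carbon that bore N1 now stands outside the new ring. It carries its methyl group and an amino group, whose nitrogen is N1. The amide of the start has become a ketone and an amine at the end.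

The second reaction's barrier in kcal/mol: electronic energy 89.1; with zero-point energy 85.6; enthalpy 85.3; free energy (harmonic, 1 atm) 86.2; free energy (low modes after Grimme, 1 M) 86.1. From 1 atm to 1 M neither free-energy barrier moves: in each reaction one species becomes one saddle point. What is left of the last step once the standard state is set aside, about -0.8 in the first reaction and about -0.2 kcal/mol in the second, is the low modes' treatment after Grimme.

Laid next to each other, the two drawings have a shared feature at the end of the arrow: each product holds a three-membered ring, with an oxygen atom in it for the first reaction and with three carbon atoms for the second reaction. In both, the reacting atoms form a ring of four atoms at the transition state. The starting materials look quite unlike each other: an open chain with two carbon-carbon double bonds for the first reaction, a four-membered ring with a carbonyl group for the second reaction. Each hydrogen atom of the first reaction stays on the atom that carries it in the drawing. The second reaction has a hydrogen atom on the move: H4 leaves C4 and arrives at N1.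

Reading the changing bonds off the two drawings, one or more of the bonds that form or break in the second reaction end at a hydrogen atom, in the first reaction none does; both start from one molecule and end as one; the two are paired because their electronic barriers lie within 5.0 kcal/mol, their heavy atoms within three, they share no molecule and are not of one class.

In electronic energy the second reaction's barrier is the higher by 2.1 kcal/mol; in free energy (low modes after Grimme, 1 M) the two lie within 1.0 kcal/mol of each other: the gap has closed to within that mark. Zero-point energy gives +0.8, the step to enthalpy -0.3, the step to free energy +1.7 and the last step -0.7 kcal/mol to the first reaction's barrier less the second's: in sum +1.5 kcal/mol, from -2.1 kcal/mol in electronic energy to -0.6 kcal/mol in free energy (low modes after Grimme, 1 M); a plus raises the first reaction's barrier against the second's. Of the four steps the step to free energy moves the gap most; in 26 of every 100 pairs of this kind (a hydrogen at the changing bonds in one reaction alone; both from one molecule to one) chosen as this one is, computed alike, in which one step leads at all, the same step leads; what the step to free energy gives, the last step takes back in part. Going from enthalpy to free energy (harmonic, 1 atm) moves the first reaction's barrier by +2.6 and the second reaction's by +0.9 kcal/mol: the first reaction's step is the higher by 1.7 kcal/mol. The first reaction: translation 0.0, rotation +0.2, vibrations +2.4 kcal/mol: together the step of +2.6 kcal/mol from enthalpy to free energy (harmonic, 1 atm). The second reaction: translation 0.0, rotation 0.0, vibrations +0.9 kcal/mol: together the step of +0.9 kcal/mol from enthalpy to free energy (harmonic, 1 atm). Of the two parts of this step, only in the vibrations do the two reactions differ by more than 0.5 kcal/mol: by 1.5 kcal/mol; not in the motion of whole molecules (translation and rotation); in 99 of 100 pairs of this kind in which this step leads the larger of the two differences comes from the vibrations. In this pair, as in 79 of 100 of its kind, the lower zero-point step is that of the reaction with a hydrogen among the atoms whose bonds form or break; here every pair of the kind is counted, whichever step leads, and only the two zero-point steps are compared.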